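On seeing the structures, the forecaster thought of a cycloaddition in which a four-carbon diene unit adds across a vinyl group. What can be read off the drawing without any number? Partner A is `[CH2:1]=[CH:9][C:6](=[CH2:8])OC`, which bears C1, C6, C8 and C9, and partner B is `[CH2:4]=[CH:5]C(=O)N(C)C`, which bears C4 and C5. The methoxy group stands on C6, and the dimethylamide group hangs on C5, while C4 is a bare methylene end. In the whole reaction, `CO[C:6]([CH:9]=[CH2:1])=[CH2:8].CN(C)C(=O)[CH:5]=[CH2:4]>>CO[C:6]1=[CH:9][CH2:1][C@H:5](C(=O)N(C)C)[CH2:4][CH2:8]1`, two bonds form: C1-C5 and C8-C4. The drawn double bonds C1-C9, C6-C8 and C5-C4 each drop to a single bond, and C9-C6 rises to a double bond. The product is a six-membered ring.

What did the forecaster make of the two new bonds? The forecaster reasoned that they should be unequal at the saddle point. It reasoned that the amide group on C5 would stabilise radical or anionic character developing at that carbon. The forecaster argued that C4, as a plain methylene end, should be the easier place to reach. From this the forecaster concluded that C1-C5 should be the longer bond of the two, and that C8-C4 should be the shorter one. On the height of the climb, the forecaster judged the amide to be a milder help than an ester or a nitrile would be, and it thought the methoxy group would help the diene only moderately. The barrier was therefore expected to be that of an ordinary cycloaddition of this kind, somewhat above what a strongly helped pair would need. As to the position of the saddle point, the forecaster pictured new bonds still long and termini still close to flat, and it expected the saddle point to come before the midpoint of the path.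

So much for reasoning without numbers. What has to be known now, and in what order? The geometry comes before anything else, and of the geometry the bond next to the amide group. The optimised saddle point, whose reacting atoms form a ring of six and which is exo, has C1-C5 measuring 2.52 Å at the transition state. On this distance, the forecast of 2.40 Å for C1-C5 is 0.12 Å shorter than the calculated value and counts as a hit. And the other new bond, at the methylene end? There the same structure shows C8-C4 measuring 2.02 Å. The forecast of 2.10 Å for C8-C4 is 0.08 Å longer than the calculated value and counts as a hit.

A distance alone does not tell how much bonding there is, and a sceptic will ask for a second yardstick. A word on terms is needed here: by bond order is meant the Wiberg bond order in the IAO basis, by charge the IAO charge, at B3LYP-D3(BJ)/def2-SVP. With that settled, the calculation finds that the bond order of C8-C4 at the transition state, 0.50, is larger than that of C1-C5, 0.25. Does the path pause anywhere between the two closures? In the calculation, the path runs in one stage, and along the path C8-C4 changes before C1-C5. How much charge passes between the two molecules on the way? At the saddle point, partner A has given up 0.14 e of charge at the transition state.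

How far along is the whole event, then? Bond by bond, C1-C5 stands at 25% of its change in bond order at the transition state, and C8-C4 stands at 49% of its change in bond order. Over both, on average the two forming bonds stand at 37% of their change in bond order. As for where the saddle point lies on the path, the blind forecast that the transition state would be early holds: this is an early transition state.

The energy remains, and before any figure it must be clear what is counted and from where: barriers are counted from the separated molecules; unless something else is named they are given in electronic energy, in the gas phase, at ωB97M-V/def2-TZVP//B3LYP-D3(BJ)/def2-SVP. What lies at the end of the path? The calculation gives a -47.8 kcal/mol reaction energy in electronic energy between the separate, relaxed molecules of the two sides at ωB97M-V/def2-TZVP//B3LYP-D3(BJ)/def2-SVP in the gas phase. And how high is the climb that must be made to get there? The computed saddle point stands for a barrier in electronic energy above the separated molecules at ωB97M-V/def2-TZVP//B3LYP-D3(BJ)/def2-SVP in the gas phase that comes to 17.8 kcal/mol. Set against that value, the blind forecast of 17.5 kcal/mol for the barrier in electronic energy above the separated molecules at ωB97M-V/def2-TZVP//B3LYP-D3(BJ)/def2-SVP in the gas phase lies 0.3 kcal/mol under the calculated value and counts as a hit.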